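Two bonds have to be made in `FC(F)(F)[C:2]([CH:3]=[C:10]=[O:5])=[O:1].Cl[C:7]#[CH:4]>>FC(F)(F)[c:2]1[cH:3][c:10](=[O:5])[c:7](Cl)[cH:4][o:1]1`: O1-C4 and C10-C7. As drawn, no bond breaks outright, and every atom of the two starting molecules stands again in the product. One molecule, `[O:5]=[C:10]=[CH:3][C:2](=[O:1])C(F)(F)F`, holds a chain that runs from O1 through C2 and C3 to C10. O1 is the carbonyl oxygen on C2, a single bond joins C2 to C3, and a double bond joins C3 to C10. C10 is the central carbon of the ketene unit and is doubly bound to O5 as well. The other molecule, `[CH:4]#[C:7]Cl`, has two carbons joined by a triple bond: C4 carries a hydrogen and C7 carries the chlorine. The product, `[O:5]=[c:10]1[cH:3][c:2](C(F)(F)F)[o:1][cH:4][c:7]1Cl`, has a six-membered ring of O1, C2, C3, C10, C7 and C4.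

As drawn, from left to right, this step is a [4+2] cycloaddition of an alpha-oxoketene with an alkyne to a 4H-pyran-4-one.

The two ends of the chain, O1 and C10, are the atoms that take up the alkyne. O1 bonds to C4, the carbon with the hydrogen, and C10 bonds to C7, the carbon with the chlorine. Along the chain, O1-C2 drops to a single bond, C2-C3 rises to a double bond, and C3-C10 drops to a single bond. C4-C7, a triple bond in the alkyne, is a double bond in the product as drawn. O5-C10 is drawn as a double bond on both sides, and O5 stands outside the ring as the carbonyl oxygen on C10.

Several groups stand on or beside the reacting atoms. The trifluoromethyl group sits on C2, directly bonded to the carbonyl carbon whose oxygen is O1, and it stays on C2 in the product, where C2 is a ring neighbour of O1. C3 carries one hydrogen and stands between C2 and C10 on both sides of the arrow. The chlorine sits directly on C7, one of the two carbons of the alkyne, and in the product C7 stands between C10 and C4. C4 keeps its hydrogen and is the ring neighbour of O1. O1 and C10 carry no substituent of their own beyond the atoms of the chain, except for O5 on C10.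

How far a bond has come means the share that it has made of its change in Wiberg bond order between the path's two ends; energies are electronic, at B3LYP-D3(BJ)/def2-SVP, in the gas phase, counted from the complex of the two partners.

This step's barrier is 22.0 kcal/mol and its reaction energy -60.8 kcal/mol.

The saddle point in numbers: O1-C4 2.14 Å (bond order 0.22) and C10-C7 2.19 Å (bond order 0.28).

23%: so far, on the mean, the two forming bonds have come at the saddle point; over 244 steps of the class, computed alike, the median is 24%, and the middle eight tenths run from 15% to 27%: this step lies inside that span.

Up to a reaction energy of -58.4 kcal/mol, their median, these steps make up the more downhill half, with saddle points at a median of 23%; the other half at 25%: in this class the bonds have come less far at the saddle points of the more downhill steps; this step is of the more downhill half.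

Three classes, computed alike and ordered by their median reaction energies, each with that median and, behind it, the median of how far the bonds have come at its saddle points: this step's class, 244 steps: -58.4 kcal/mol, 24%; a 1,3-shift of boron from carbon to oxygen in an alpha-boryl ketone, 59 steps: -13.4 kcal/mol, 52%; a loss of dinitrogen from a diazirine to a carbene, 54 steps: +2.2 kcal/mol, 37%.

Of every 100 steps of this step's class 0 have the bond in O1-C4's place further along at the saddle point, 67 the one in C10-C7's place, and in 33 the two are level or no call can be made; for this step no call can be made.

Within 9 points of the median of this step's class: there lie eight of ten or more of its steps, and so much a next step of the class has to allow for; less far the more downhill that next step is. At the more reliable ωB97M-V/def2-TZVP the median reaction energy for the loss of dinitrogen from a diazirine to a carbene would be about -3 kcal/mol in place of +2.2 kcal/mol, so over half of the steps counted for it are downhill, not uphill.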